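Take `C=CCNC(=O)[C:1](C)(C)[N:5]([C:2]([c:3]1cccnc1)=[O:6])[CH:4]1CC1`, molecule A, and begin at the terminal alkene. A methylene leads to the nitrogen of a secondary amide, and that amide's carbonyl sits on C1, a quaternary carbon with its methyl groups. C1 is bonded to N5, which also holds C4 of a cyclopropyl ring and the carbonyl carbon C2, and C2 carries O6 and reaches the pyridine ring at C3. The step, each time, is a turn about the carbon-nitrogen bond in a tertiary amide. In the first minimum C4 of molecule A stands on the side of O6, and in the second minimum C1 does. Both energies and geometries are those of OrbMol v2 (a neural network potential). C2-N5 of molecule A reads 1.43 Å in the transition state, against 1.40 Å in the first minimum and 1.38 Å in the second minimum, and a turn about C2-C3 of molecule A comes with the motion.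

Next comes `CC(C)c1ccccc1Sc1ccc(-c2cc(N3CC[C@@H:8]([N:7]([CH2:10]C)[C:11](C)=[O:9])C3)ncn2)cc1C(F)(F)F`, molecule B. At its far end an isopropyl group sits on a benzene ring, and a sulfur bridge links that ring to a second benzene ring bearing a trifluoromethyl group. A pyrimidine follows, and its ring carbon holds the nitrogen of a pyrrolidine. The pyrrolidine carbon C8 is bonded to N7, which also carries the ethyl group through C10 and the acetyl carbon C11 with O9. The side of O9 of molecule B is held by C8 in the first minimum and by C10 in the second minimum. C11-N7 of molecule B is 1.36 Å in the first minimum, 1.44 Å in the transition state and 1.37 Å in the second minimum. C10-N7 of molecule B turns as well on the way, and a turn about N7-C8 of molecule B comes with the motion.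

Finally, `O=C(NO)c1cc[c:14]([CH2:18][N:13]([CH:12]2CC2)[C:17](=[O:15])[c:16]2c(F)c(F)c(F)c(F)c2F)cc1`, molecule C, starts at a hydroxamic acid on a benzene ring. The ring carbon opposite that group, C14, bears the methylene C18, which leads to N13. This nitrogen also holds C12 of a cyclopropyl ring and the carbonyl carbon C17 with O15, and C17 is bonded to C16 of a fully fluorinated benzene ring. C18 and C12 of molecule C trade places: C18 is on the side of O15 in the first minimum, C12 in the second minimum. At the saddle point C17-N13 of molecule C comes to 1.43 Å; it is 1.36 Å in the first minimum and 1.36 Å in the second minimum. C14-C18 of molecule C turns as well on the way, and C17-C16 of molecule C turns as well on the way. The molecules differ in more than the groups beside the axis.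

With the three axes located, how do the barriers rank? Barriers count from the first minimum, as gas-phase electronic energy. The calculation finds a 3.0 kcal/mol barrier for molecule A. Each barrier comes from one starting conformer only. The end of molecule A lies at 0.0 kcal/mol against the start, which counts as level. The next entry is a climb of 14.5 kcal/mol to the saddle point for molecule B, and the step of molecule B ends 4.4 kcal/mol above its start. OrbMol v2 was fitted to ωB97M-V with def2-TZVPD. The final entry is a saddle point 19.8 kcal/mol above the start for molecule C, and the second minimum of molecule C sits 2.6 kcal/mol above the first. One way over the top was computed for each molecule, and others may exist. These entries settle the ranking the question asks for. From the lowest barrier to the highest the order is molecule A, molecule B, molecule C.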